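How far along its path does the saddle point of this step lie, and does that go with other steps of its kind?

Let us begin with the groups on the reacting atoms, as the drawing gives them, and leave the energies until the structures are clear: `CC(C)(c1ccccc1)[C:2]#[CH:5].Cl[B:3](Cl)[Cl:4]>>CC(C)(c1ccccc1)/[C:2](=[CH:5]/[Cl:4])[B:3](Cl)Cl`. The alkyne `[CH:5]#[C:2]C(C)(C)c1ccccc1` has a carbon-carbon triple bond between C2 and C5. C5 is the terminal atom of that triple bond and carries one hydrogen. C2 carries a carbon that has no hydrogen of its own, and that neighbouring carbon bears two methyl groups and a phenyl ring. The phenyl ring therefore stands on the neighbour of C2, and neither the methyl groups nor the phenyl ring sit directly on a reacting atom. The other molecule, `Cl[B:3](Cl)[Cl:4]`, is boron trichloride. Its boron atom, B3, bears three chlorine atoms and nothing else. They are alike as drawn, and the label Cl4 simply picks out the one that moves.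

As drawn, from left to right, this step is a haloboration of an alkyne, boron and the halogen adding to one side over four centres.

Now follow the atoms from the left of the arrow to the right. On the alkyne, the carbon that carries the substituent takes the boron, and C2-B3 forms. The terminal carbon takes the chlorine, and C5-Cl4 forms. On the boron side, B3-Cl4 breaks. That makes two bonds that form and one that breaks, and all three lie among the atoms C2, C5, B3 and Cl4. The bond C2-C5 is drawn triple on the left and double on the right.

The product is `CC(C)(/[C:2](=[CH:5]/[Cl:4])[B:3](Cl)Cl)c1ccccc1`. In it, C2 holds B3 and the carbon with the two methyl groups and the phenyl ring, while C5 holds Cl4 and its hydrogen. B3 keeps its other two chlorine atoms and now has C2 as its third neighbour. The drawing places B3 and Cl4 cis to each other across the C2-C5 double bond. The methyl groups and the phenyl ring are drawn the same on both sides of the arrow.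

A bond's progress is the share made of its change in Wiberg bond order from end to end of the path; the energies, electronic, in the gas phase, at B3LYP-D3(BJ)/def2-SVP, count from the complex of the two partners. The step has a barrier of 21.6 kcal/mol and a reaction energy of -12.0 kcal/mol. The saddle point in numbers: C2-B3 1.72 Å (bond order 0.64), C5-Cl4 2.46 Å (bond order 0.23) and B3-Cl4 1.93 Å (bond order 0.81). At the saddle point the three forming and breaking bonds have come 41% of their way on the mean; its class, 35 steps computed alike, has a median of 41%, with eight of ten from 36% to 46%: this step lies inside that span. Up to a reaction energy of -12.2 kcal/mol, their median, these steps make up the more downhill half, with saddle points at a median of 40%; the other half at 43%: in this class the bonds have come less far at the saddle points of the more downhill steps; this step is of the less downhill half. Three classes computed alike, in the order of their median reaction energies, each with that median and with the median of how far the bonds have come at its saddle points: an epoxidation of an alkene by a peracid (the Prilezhaev reaction), 179 steps: -53.6 kcal/mol, 27%; this step's class, 35 steps: -12.2 kcal/mol, 41%; an addition of a carboxylic acid to a carbodiimide over a ring of six, giving the O-acylisourea, 47 steps: -5.9 kcal/mol, 48%. A next step of this step's class has 5 points to allow for around the class's median: eight of ten or more of its steps keep within that; less far the more downhill that next step is.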